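At the reactant end of the path two molecules lie side by side, with every bond still as drawn. One is `C[N-:2][N+:1]#[C:5]c1ccc(F)cc1`. In it a methyl group sits on N2, which carries the formal negative charge; N1 carries the formal positive charge and is drawn with a triple bond to C5; C5 bears the fluorophenyl ring. The other molecule is `C=[C:4]=[CH2:8]`, three carbon atoms in a row, with C4 in the middle and C8 as a methylene end.

The product is `C=[C:4]1[N:2](C)[N:1]=[C:5](c2ccc(F)cc2)[CH2:8]1`. Reading it against the two starting structures shows what has to happen. C5-C8 forms and N2-C4 forms, so a ring of five atoms closes, made of N2, N1, C5, C8 and C4. C5-N1 drops to a double bond, and C8-C4 drops to a single bond. The other methylene group of the three-carbon partner stays outside the ring, still doubly bonded to C4.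

Three things are open. How high is the climb? Where on the way does the top lie? How do the two new bonds stand at a point near the top and at a point near the end?

Two conventions come in here. For the energies, barriers are counted from the complex of the two partners; unless something else is named they are given in electronic energy, in the gas phase, at B3LYP-D3(BJ)/def2-SVP. For the bonds, by bond order is meant the Wiberg bond order in the IAO basis.

How many stages does the way from the pair to the ring have? According to the calculation, the path has a single stage.

What do the gaps between C5 and C8 and between N2 and C4 look like on the way up? The computed path shows that 24% into the stretch of the path in which the bonds change, the electronic energy at B3LYP-D3(BJ)/def2-SVP in the gas phase stands at 9.0 kcal/mol above the complex of the two partners; C5-C8 is 2.44 Å long (bond order 0.18), N2-C4 is 2.46 Å long (0.16).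

Where is the top? In this stretch the transition state comes at 29% of the stretch of the path in which the bonds change, and judged by how far the bond changes have come, the transition state is early.

How high is it? The saddle point stands for a barrier in electronic energy above the complex of the two partners at B3LYP-D3(BJ)/def2-SVP in the gas phase that comes to 9.2 kcal/mol. A single-point energy on the same geometries yields a barrier in electronic energy above the complex of the two partners at ωB97M-V/def2-TZVP//B3LYP-D3(BJ)/def2-SVP in the gas phase that comes to 11.8 kcal/mol.

At which point of the stretch is each new bond midway through its change? For the carbon-carbon bond, C5-C8 reaches half of its change at 47% of the stretch of the path in which the bonds change. For the nitrogen-carbon bond, N2-C4 reaches half of its change at 56% of that stretch.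

What remains is the product end, where the thing to look at is the closed ring and the two bonds that closed it. There, 96% into the stretch of the path in which the bonds change, the electronic energy at B3LYP-D3(BJ)/def2-SVP in the gas phase stands at 61.9 kcal/mol below the complex of the two partners; C5-C8 is 1.63 Å long (bond order 0.97), N2-C4 is 1.52 Å long (1.00).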